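The bonds to be made and broken are named here by the atom labels of the reaction as drawn, `FC(F)(F)[c:2]1[n:5][n:9][n:3](C2CC2)[n:4]1>>FC(F)(F)[C:2]#[N+:4][N-:3]C1CC1.[N:5]#[N:9]`. The step drawn here, read from left to right, is a loss of dinitrogen from a 2-substituted tetrazole to a nitrile imine. The reactant, `FC(F)(F)[c:2]1[n:5][n:9][n:3](C2CC2)[n:4]1`, is a single five-membered ring of one carbon and four nitrogen atoms. C2 is that carbon and carries the trifluoromethyl group; N3 is the ring nitrogen that carries the cyclopropyl group. C2 and N3 are linked through N4 on one side of the ring and through the adjacent pair N5 and N9 on the other. Two bonds break, C2-N5 and N3-N9, one at each end of that pair, and the ring is open on both sides of it. No bond forms between atoms that were apart on the reactant side: every bond among these five atoms on the product side is already a ring bond in the reactant. N5 and N9 end up as the dinitrogen molecule, `[N:5]#[N:9]`, in which N9-N5 is drawn as a triple bond. The other product, `FC(F)(F)[C:2]#[N+:4][N-:3]C1CC1`, is an open chain through C2, N4 and N3, and C2-N4 is drawn in it as a triple bond. In that chain N4 carries a formal positive charge and N3 a formal negative charge. The two charges stand on neighbouring atoms, and this product is neutral overall. Energies, geometries and harmonic frequencies alike come from B3LYP-D3(BJ)/def2-SVP, gas phase; the two reaction energies told here are taken between the separate, relaxed molecules of the two sides, as the product side's energy less the reactant side's; the class is one in which one molecule becomes two. For this step the calculation gives a reaction energy of 24.7 kcal/mol in electronic energy and of 19.9 kcal/mol with zero-point energy: its correction is -4.8 kcal/mol. The correction is a change in zero-point energy, the energy that every vibration keeps even at absolute zero: one molecule ends as two, so some vibrations have turned into free motion, and the product side holds less zero-point energy. Leaving the class aside and counting all 8,144 computed steps in which one molecule becomes two, none larger than 24 non-hydrogen atoms, the corrections have their median at -3.8 kcal/mol; -5.0 kcal/mol to -2.4 kcal/mol holds four in five; a step of an unknown class can go by this: take 3.8 kcal/mol off its electronic reaction energy, give or take 1.4 kcal/mol. In this class by itself 274 steps are counted: a median correction of -5.2 kcal/mol, with four in five from -5.4 kcal/mol to -4.8 kcal/mol; this step's own correction lies at the upper end of that range. The class's rule gives a further step's reaction energy with zero-point energy as its electronic reaction energy less 5.2 kcal/mol, give or take 0.4 kcal/mol, that range's farthest reach from its median; such a margin covers the correction alone and says nothing of how accurate either reaction energy is. For this step the count of molecules alone leads to 20.9 kcal/mol, the calculation to 19.9 kcal/mol: a gap of 1.0 kcal/mol, inside the count's margin of 1.4 kcal/mol. By the class's rule the estimate is 24.7 kcal/mol less 5.2 kcal/mol, or 19.5 kcal/mol: a gap of 0.4 kcal/mol to the computed 19.9 kcal/mol, inside that rule's margin of 0.4 kcal/mol; of the two the class's rule lands nearer.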